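`O=C([NH:9][C@H:8]1[CH2:4][CH2:3][C@@:1]([OH:2])([CH2:5]CN(CCC)[C@H]2CCc3c(sc(n3)N)C2)[CH2:7][CH2:6]1)c1ccc2c(cccc2)c1`

The carbon ring C1-C3-C4-C8-C6-C7 is the part that moves, and that is the answer to your question about what folds in this molecule: `O=C([NH:9][C@H:8]1[CH2:4][CH2:3][C@@:1]([OH:2])([CH2:5]CN(CCC)[C@H]2CCc3c(sc(n3)N)C2)[CH2:7][CH2:6]1)c1ccc2c(cccc2)c1`. The motion is a cyclohexane ring passing out of its chair. Now look at what the ring carries. C1 holds two groups, the hydroxyl oxygen O2 and the carbon C5, and C5 starts a two-carbon link to a tertiary amine nitrogen. That nitrogen also bears a propyl chain and a carbocycle fused to an aminothiazole. Across the ring, C8 holds N9, the nitrogen of an amide whose carbonyl sits on a naphthalene. C3, C4, C6 and C7 carry hydrogens alone. The energies and structures were produced by a neural network potential, OrbMol v2. The drawing gives the bonds and the stereo marks, and it leaves several matters open. Which way does each group point from the ring in the chair? Where does the ring go from there? How deep is its pucker along the way, and what does the trip cost? In the chair, C5 on C1 is equatorial, O2 on C1 is axial and N9 on C8 is axial. The path starts from this chair, which need not be the lower one. The ring begins as a chair and finishes as a boat-like form. The ring's puckering amplitude is 0.55 Å in the chair, 0.58 Å at the top and 0.72 Å in the boat-like form. Gas-phase electronic energy is meant, counted from the first minimum. On its way the ring crosses a saddle point 7.5 kcal/mol above the start. The barrier rests on one starting conformer. Now read the end of the path. Counted from the start, the final form is 3.6 kcal/mol higher. The boat-like form then faces a barrier of 3.9 kcal/mol for the way back. The potential approximates ωB97M-V/def2-TZVPD. That completes our walk along this single path. Other ways out of this chair, and the other chair, were not computed.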